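Let us put the reactant `C=N[CH:8]([OH:2])[CH:5]=[O:6]` on the board and read what sits where. C8 is the crowded centre of the drawing: it carries the hydrogen H8, the hydroxyl oxygen O2 with its hydrogen H2, the imine nitrogen, and the neighbouring carbon C5. C5 is an aldehyde carbon, doubly bonded to O6. In the product `C=NC(=O)CO` the two functions have swapped places. With labels the whole change is `C=N[CH:8]([OH:2])[CH:5]=[O:6]>>C=N[C:8](=[O:2])[CH2:5][OH:6]`.

We go through the bonds one at a time. C8-H8 breaks. C5-H8 forms. O2-H2 breaks. O6-H2 forms. C8-O2 rises to a double bond. C5-O6 drops to a single bond. The reacting atoms H8, C8, O2, H2, O6 and C5 close a ring of six atoms at the transition state.

What would one say from the drawing alone? The forecaster reasoned that the move of H8 between two adjacent carbons is the costly part. It reasoned that C5 must rehybridise while O6 takes up negative charge. The passage of H2 from O2 to O6 was expected to be the easy part. The forecaster pictured C8-H8 stretching at the outset, and it thought that O2 would then gain carbonyl character and its hydrogen would turn acidic. Only then should H2 finish its move onto O6. The forecaster concluded that a single transition state would sit on a profile of two stages, and it thought that the move of H2 would trail on the far side of the top. The product was expected to be somewhat the more stable side, so the forecaster judged that the transition state should be central. For the height, the forecaster argued that an uncatalysed shift of this kind in a neutral molecule should be expensive, and it thought that the imine group on C8 would help little.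

Now we walk the path. Two conventions before any number. For the energies, energies are given in electronic energy at B3LYP-D3(BJ)/def2-SVP in the gas phase, unless something else is named, and a barrier is counted from the minimum at the reactant end of the path. For the bonds, by bond order is meant the Wiberg bond order in the IAO basis, by charge the IAO charge.

We start at the reactant end of the stretch and look at the four bonds to H8 and H2. There, 4% into the stretch of the path in which the bonds change, the electronic energy at B3LYP-D3(BJ)/def2-SVP in the gas phase stands at 12.6 kcal/mol above the minimum at the reactant end of the path; C5-H8 is 1.80 Å long (bond order 0.07), O6-H2 is 1.90 Å long (0.07), C8-H8 is 1.17 Å long (0.78), O2-H2 is 0.98 Å long (0.79).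

Next we ask where the top of the path stands. In the calculation, the transition state lies at 40% of the stretch of the path in which the bonds change. On the placement, the blind forecast that the transition state would be central does not hold: judged by how far the bond changes have come, the transition state is early.

How high is that top? The computed path has a barrier of 34.1 kcal/mol in electronic energy above the minimum at the reactant end of the path at B3LYP-D3(BJ)/def2-SVP in the gas phase. A single-point energy on the same geometry yields a barrier of 38.5 kcal/mol in electronic energy above the minimum at the reactant end of the path at ωB97M-V/def2-TZVP//B3LYP-D3(BJ)/def2-SVP in the gas phase. The blind forecast of 48.0 kcal/mol for the barrier in electronic energy above the minimum at the reactant end of the path at B3LYP-D3(BJ)/def2-SVP in the gas phase lies 13.9 kcal/mol over the calculated value.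

Past the top we look again at the same four bonds, the two carbon ones and the two oxygen ones side by side. Here, 51% into the stretch of the path in which the bonds change, the electronic energy at B3LYP-D3(BJ)/def2-SVP in the gas phase stands at 32.0 kcal/mol above the minimum at the reactant end of the path; C5-H8 is 1.26 Å long (bond order 0.63), O6-H2 is 1.71 Å long (0.18), C8-H8 is 1.70 Å long (0.17), O2-H2 is 1.04 Å long (0.67).

That leaves the sequence. For the bond that H8 leaves, C8-H8 is half changed at 30% of the stretch of the path in which the bonds change. For the bond that H2 makes, O6-H2 is half changed at 77% of that stretch. The two bonds of H2 can be set next to each other: along the path O2-H2 and O6-H2 change together. Concerning the sequence, the blind forecast that C8-H8 would change before O6-H2 along the path holds: along the path C8-H8 changes before O6-H2. As to how the profile is divided, the forecast that the path would run in two stages does not hold: along the path the bonds change in one stage.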